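What happens, bond by bond, and how high is the barrier when `FC(F)(F)[N+:4]([CH-:3][CH:1]=[CH2:9])=[CH2:2]>>FC(F)(F)[N:4]1[CH:3]=[CH:1][CH2:9][CH2:2]1` runs from left to right?

The trifluoromethyl group sits on N4, the one atom that is bonded to both C2 and C3. N4 carries the formal positive charge and C3 the formal negative charge. C2 is a methylene end, and C9 is the methylene end of the vinyl arm on C3, so the chain C2, N4, C3, C1, C9 has five atoms with a methylene carbon at each end. The product as drawn holds a five-membered ring. As drawn, from left to right, this step is a 1,5-electrocyclisation of a C-vinyl azomethine ylide.

One bond forms, C2-C9, and none breaks. In the same step N4-C2 drops to a single bond, C1-C9 drops to a single bond, and C3-C1 rises to a double bond. What charge do the two methylene ends carry, how close are they at the saddle point, and how far has each bond changed there?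

Bond orders are Wiberg bond orders in the IAO basis and charges are IAO charges, at B3LYP-D3(BJ)/def2-SVP. The reactant carries -0.32 e on C2 at the reactant end of the path and -0.34 e on C9. The charges then stand at -0.28 e on C2 at the transition state and -0.32 e on C9. The optimised saddle point has a C2-C9 distance of 2.56 Å, and the path ends with a C2-C9 distance of 1.55 Å at the product end of the path. The new bond there shows a C2-C9 bond order of 0.42 at the transition state, and C2-C9 stands at 27% of its change in bond order. Along the chain, the saddle point has a C3-C1 bond order of 1.48, an N4-C2 bond order of 1.25 and a C1-C9 bond order of 1.50.

Where does this point lie between the two ends? The saddle point is early, and the path runs in one stage.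

How high is the climb, and where does the step end? Barriers are counted from the reactant at its lowest located minimum; unless something else is named they are given in electronic energy, in the gas phase, at ωB97M-V/def2-TZVP//B3LYP-D3(BJ)/def2-SVP. The calculation puts the step at a 4.7 kcal/mol barrier in electronic energy above the reactant at its lowest located minimum at ωB97M-V/def2-TZVP//B3LYP-D3(BJ)/def2-SVP in the gas phase. It closes with a reaction energy of -58.5 kcal/mol in electronic energy between the separate, relaxed molecules of the two sides at ωB97M-V/def2-TZVP//B3LYP-D3(BJ)/def2-SVP in the gas phase.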